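I start with what is drawn. The reactant is `N#CC/C(O)=N/N`, and with labels it reads `N/N=C(\O)[CH2:8][C:4]#[N:5]`. C8 is a methylene carbon. On one side it carries the cyano group, made of C4 and N5. On the other side it is joined to a carbon that bears a hydroxyl group and is doubly bonded to a nitrogen, which in turn carries an amino group. The product is `[C-:4]#[N+:5][CH2:8]/C(O)=N/N`. There the same methylene carbon is attached to N5, and C4 is the free end with a formal negative charge, while N5 is formally positive.

I commit to the bookkeeping. C8-C4 breaks. C8-N5 forms. The triple bond between C4 and N5 is drawn triple on both sides. Nothing else in the chain is redrawn. So the two-atom fragment has to turn round at the methylene carbon.

Now the estimate made from the structures alone. The forecaster pictured a triangular arrangement of C8, C4 and N5 at the top of the path. It reasoned that the cyanide fragment would carry negative charge there and that C8 would carry positive charge. The forecaster argued that the neighbouring carbon with its nitrogen lone pair could donate toward C8, so the barrier should be somewhat eased against a plain alkyl case. The forecaster assumed the product to be the less stable isomer, so the transition state was expected to be late. It reasoned that C8-C4 would give way and that C8-N5 would come in afterwards. The forecaster expected no intermediate, so the path should run in one stage.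

I need conventions next. For everything below, energies are given in electronic energy at B3LYP-D3(BJ)/def2-SVP in the gas phase, unless something else is named, and a barrier is counted from the minimum at the reactant end of the path. Also, bond orders are Wiberg bond orders in the IAO basis.

I walk the path from the reactant end. What do I look at? The two distances from C8, one to each atom of the cyano group. In the calculation, at 1% of the stretch of the path in which the bonds change the electronic energy at B3LYP-D3(BJ)/def2-SVP in the gas phase is 38.7 kcal/mol above the minimum at the reactant end of the path, with C8-N5 at 2.25 Å (bond order 0.06), C8-C4 at 1.53 Å (0.97).

Then I ask where the top is and how high. The computed path has a barrier of 64.9 kcal/mol in electronic energy above the minimum at the reactant end of the path at B3LYP-D3(BJ)/def2-SVP in the gas phase. A single-point check on the same geometries has a barrier of 59.8 kcal/mol in electronic energy above the minimum at the reactant end of the path at ωB97M-V/def2-TZVP//B3LYP-D3(BJ)/def2-SVP in the gas phase. On the height, the blind forecast of 57.0 kcal/mol for the barrier in electronic energy above the minimum at the reactant end of the path at B3LYP-D3(BJ)/def2-SVP in the gas phase came out 7.9 kcal/mol too low.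

Where along the stretch does that summit sit? The transition state lies at 46% of the stretch of the path in which the bonds change. As for its position, the blind forecast that the transition state would be late does not hold: judged by how far the bond changes have come, the transition state is central.

Next I look at the product side, at the same two distances from C8. Here at 76% of the stretch of the path in which the bonds change the electronic energy at B3LYP-D3(BJ)/def2-SVP in the gas phase is 53.9 kcal/mol above the minimum at the reactant end of the path, with C8-N5 at 1.58 Å (bond order 0.80), C8-C4 at 2.07 Å (0.18).

Does either bond move on its own schedule? I take the midpoints of each. C8-C4 reaches half of its change at 45% of the stretch of the path in which the bonds change, and C8-N5 reaches half of its change at 49% of that stretch. Concerning the sequence: the blind forecast that C8-C4 would change before C8-N5 along the path stays open: the calculation does not settle it.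

What remains is the shape of the whole profile. The forecast that the path would run in one stage holds: the path runs in one stage.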